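`CCOC(=O)[C:6](=[O:7])[CH2:4][Si:2](C)(C)C>>CCOC(=O)[C:6]([O:7][Si:2](C)(C)C)=[CH2:4]`

`C[Si:2](C)(C)[CH2:4][C:6](C1CC1)=[O:7]>>C[Si:2](C)(C)[O:7][C:6](C1CC1)=[CH2:4]`

As drawn, from left to right, either reaction is a 1,3-shift of a silyl group from carbon to oxygen.

One thing differs between the two structures: the group on C6, an ethoxycarbonyl group in the ethoxycarbonyl member and a cyclopropyl group in the cyclopropyl member. The rest of the reactant is shared. C6 is a ketone carbon, double-bonded to O7 and single-bonded to the methylene carbon C4, and C4 carries the trimethylsilyl group through Si2. The ethoxycarbonyl member is also an ethyl ester, its ester carbonyl carbon bonded straight to C6. The cyclopropyl member carries an intact three-membered carbon ring as its varied group.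

In both reactions Si2-O7 forms and Si2-C4 breaks, and the silicon keeps its three methyl groups. C4-C6 rises to a double bond and C6-O7 drops to a single bond. C6 keeps the same three neighbours, and the varied group stays bonded to it. That puts the group on the atom between C4 and O7, next to the two atoms that exchange the silicon. Each product is a silyl enol ether, with C4 as a terminal methylene and O7 linking C6 to the trimethylsilyl group. The ethoxycarbonyl member's product keeps its ester on C6, and the cyclopropyl member's product keeps its ring there.

The energies in both media rest on the geometries optimised in the gas phase; two barriers that lie 1.0 kcal/mol or less apart count as too close to call; the barriers are given in electronic energy, all of them at B3LYP-D3(BJ)/def2-SVP; a barrier means, for both members, the height above the reactant at its lowest located minimum.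

The ethoxycarbonyl member's barrier stands at 37.5 kcal/mol and the cyclopropyl member's at 34.1 kcal/mol in the gas phase, a gap of 3.4 kcal/mol with the cyclopropyl member as the lower.

For the ethoxycarbonyl member the barrier in a conductor-like polarizable continuum model of acetonitrile is 38.2 kcal/mol, for the cyclopropyl member it is 35.9 kcal/mol, a gap of 2.3 kcal/mol with the cyclopropyl member as the lower.

Between the gas phase and the conductor-like model of acetonitrile the two barriers move by +0.7 kcal/mol (the ethoxycarbonyl member) and +1.8 kcal/mol (the cyclopropyl member); with its sign, as the cyclopropyl member's barrier less the ethoxycarbonyl member's, the gap reads -3.4 kcal/mol and then -2.3 kcal/mol: a move of 1.1 kcal/mol.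

For the 196 pairs counted in this class, which 185 reactions make up, the same change of medium moves a barrier by 0.8 kcal/mol in the median and a pair's gap by 0.5 kcal/mol, sizes without sign; eight of ten gaps move by 0.9 kcal/mol or less; among the 127 pairs with a called gap in the gas phase the order is the same in the conductor-like model of acetonitrile for 114, the other way round for none and too close to call for 13; this pair is one of those counted.

With a further pair of the class in view, the gap in the gas phase carries over to the conductor-like model of acetonitrile as it is, within 0.9 kcal/mol in eight cases of ten; the barriers themselves move somewhat further: 0.8 kcal/mol in the median against 0.5 kcal/mol, less than twice as far; these numbers are on the change of medium alone, not on how true the continuum model is.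

With 1.1 kcal/mol, the move of this pair's gap lies beyond the allowance of 0.9 kcal/mol; and the order stands: the lower barrier is the cyclopropyl member's in the gas phase and in the conductor-like model of acetonitrile.

How often such an estimate holds was counted on some computed cases of the class; for further cases it may hold less often.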